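`C[N:2]1[C:9](=[O:5])[C:3](=O)[CH:6]=[C:8]1c1c(F)c(F)c(F)c(F)c1F`

Start with what sits where. N2 carries a methyl group, and C8 beside it carries a pentafluorophenyl group. C9 is a carbonyl carbon bonded to N2, with O5 on it, and C3, the carbonyl carbon bonded to C9, is joined to C6, the ring CH. The ring of the reactant has five members. Here is the step as drawn: `C[N:2]1[C:9](=[O:5])[C:3](=O)[CH:6]=[C:8]1c1c(F)c(F)c(F)c(F)c1F>>C/[N:2]=[C:8](\c1c(F)c(F)c(F)c(F)c1F)[CH:6]=[C:3]=O.[C-:9]#[O+:5]`. As drawn, from left to right, this step is a loss of carbon monoxide from a pyrrole-2,3-dione to an imidoylketene.

What has to change? Two bonds break, N2-C9 and C9-C3, and C9 leaves with O5. N2-C8 rises to a double bond, C3-C6 gains double-bond character, C9-O5 rises to a triple bond, and C6-C8 drops to a single bond.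

What would you forecast from the structures alone? The forecaster reasoned that C9-C3 should be weak because the two carbonyl dipoles repel. It expected the nitrogen lone pair to help as well. The forecaster judged that the pentafluorophenyl group would reduce the help from the ring double bond. The forecaster concluded that the step should be feasible but not easy. Forming the ketene was expected to cost energy, and the forecaster reasoned that the fragments would lose the stabilisation of a closed conjugated ring. It concluded that carbon monoxide and a conjugated imine should fail to repay the bonds given up, so the products should lie above the reactant.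

Now, how high is the pass? From here on, unless something else is named, an energy here is an electronic energy at ωB97M-V/def2-TZVP on geometries from B3LYP-D3(BJ)/def2-SVP in the gas phase, and a barrier is counted from the reactant at its lowest located minimum. The calculation finds a barrier in electronic energy above the reactant at its lowest located minimum at ωB97M-V/def2-TZVP//B3LYP-D3(BJ)/def2-SVP in the gas phase that comes to 42.0 kcal/mol. The blind forecast of 35.0 kcal/mol for the barrier in electronic energy above the reactant at its lowest located minimum at ωB97M-V/def2-TZVP//B3LYP-D3(BJ)/def2-SVP in the gas phase lies 7.0 kcal/mol under the calculated value.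

Which number deserves the name barrier, though? Walk from the bare electronic energy through the other kinds. Next comes a barrier in electronic energy with zero-point energy above the reactant at its lowest located minimum at ωB97M-V/def2-TZVP//B3LYP-D3(BJ)/def2-SVP in the gas phase that comes to 38.5 kcal/mol. Then you meet a barrier in enthalpy above the reactant at its lowest located minimum at ωB97M-V/def2-TZVP//B3LYP-D3(BJ)/def2-SVP in the gas phase that comes to 39.2 kcal/mol. The free energy of activation is the free-energy difference between the saddle point and the reactant, the quantity that governs the rate of the step. Here you have a barrier in free energy (harmonic, 1 atm) above the reactant at its lowest located minimum at ωB97M-V/def2-TZVP//B3LYP-D3(BJ)/def2-SVP in the gas phase that comes to 37.2 kcal/mol. Treat the low modes differently and you have a barrier in free energy (low modes after Grimme, 1 atm) above the reactant at its lowest located minimum at ωB97M-V/def2-TZVP//B3LYP-D3(BJ)/def2-SVP in the gas phase that comes to 37.5 kcal/mol. What about the standard state? The two counterparts are a barrier in free energy (harmonic, 1 M) above the reactant at its lowest located minimum at ωB97M-V/def2-TZVP//B3LYP-D3(BJ)/def2-SVP in the gas phase that comes to 37.2 kcal/mol and a barrier in free energy (low modes after Grimme, 1 M) above the reactant at its lowest located minimum at ωB97M-V/def2-TZVP//B3LYP-D3(BJ)/def2-SVP in the gas phase that comes to 37.5 kcal/mol.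

And the method? Keep the geometries and compare: the barrier in electronic energy above the reactant at its lowest located minimum in the gas phase, always with the saddle point and the minima on both sides as optimised at B3LYP-D3(BJ)/def2-SVP, comes to 43.7 kcal/mol at B3LYP-D3(BJ)/def2-SVP, 41.7 kcal/mol at M06-2X/def2-TZVP, 46.7 kcal/mol at PBE0-D3(BJ)/def2-TZVP and 42.0 kcal/mol at ωB97M-V/def2-TZVP. Measured against the geometry's own level, going from B3LYP-D3(BJ)/def2-SVP to M06-2X/def2-TZVP//B3LYP-D3(BJ)/def2-SVP, in electronic energy in the gas phase, lowers the barrier, counted from the reactant at its lowest located minimum, by 2.0 kcal/mol. In the same comparison, going from B3LYP-D3(BJ)/def2-SVP to PBE0-D3(BJ)/def2-TZVP//B3LYP-D3(BJ)/def2-SVP, in electronic energy in the gas phase, raises the barrier, counted from the reactant at its lowest located minimum, by 3.0 kcal/mol.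

Where does the step lead? The path ends with a reaction energy of 26.0 kcal/mol in electronic energy between the minima at the two ends of the path at ωB97M-V/def2-TZVP//B3LYP-D3(BJ)/def2-SVP in the gas phase. It also shows a reaction energy of 35.1 kcal/mol in electronic energy between the minima at the two ends of the path at B3LYP-D3(BJ)/def2-SVP in the gas phase. The calculation adds a reaction energy of 27.8 kcal/mol in electronic energy between the separate, relaxed molecules of the two sides at ωB97M-V/def2-TZVP//B3LYP-D3(BJ)/def2-SVP in the gas phase. As for the two sides of the step, the blind forecast of 10.0 kcal/mol for the reaction energy in electronic energy between the separate, relaxed molecules of the two sides at ωB97M-V/def2-TZVP//B3LYP-D3(BJ)/def2-SVP in the gas phase lies 17.8 kcal/mol under the calculated value.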